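`N[C:4](=O)[CH2:1][NH:5][CH2:7]C(=O)O`

Three bonds carry this fragmentation as drawn: C4-H7 forms, C1-C4 breaks, and C7-H7 breaks. The whole change is written `N[C:4](=O)[CH2:1][NH:5][CH2:7]C(=O)O>>[O-]/C(O)=[CH:7]\[NH+:5]=[CH2:1].N[CH:4]=O`. In the reactant `N[C:4](=O)[CH2:1][NH:5][CH2:7]C(=O)O` the amine nitrogen N5 sits between two methylene carbons. C1 bears the primary amide group through its carbonyl carbon C4, and C7 bears the carboxylic acid group and the hydrogen H7. The hydrogen H7 passes from C7 to C4, and the amide carbon C4 leaves C1 with it as the product `N[CH:4]=O`. What remains is `[O-]/C(O)=[CH:7]\[NH+:5]=[CH2:1]`, drawn with a positive formal charge on N5 and a negative formal charge on an oxygen of the former acid group. In that drawing C1-N5 rises to a double bond, as does the bond from C7 to the acid carbon, and the acid C=O drops to a single bond. The reacting atoms C4, C1, N5, C7 and H7 close a ring of five atoms at the transition state, so the hydrogen is handed across the nitrogen bridge within one molecule.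

Several things are open. Does the path pass through an intermediate or run through in a single sweep? Where along the bond changes does the energy reach its top, and how high is that top? How do the three bonds stand at the top, and how do they stand at the product end?

Two conventions are needed for the answers. On bonding, by bond order is meant the Wiberg bond order in the IAO basis. On energies, unless something else is named, an energy here is an electronic energy at B3LYP-D3(BJ)/def2-SVP in the gas phase, and a barrier is counted from the minimum at the reactant end of the path.

As to the shape of the profile, the path runs in one stage. The place of the top is then the next matter, and the calculation finds that the transition state comes at 49% of the stretch of the path in which the bonds change; judged by how far the bond changes have come, the transition state is central.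

At the top the thing to look at is the hydrogen H7 held between its two carbons, along with the carbon-carbon distance across which the amide group departs. The calculation gives the following geometry for the five-membered ring: at 49% of the stretch of the path in which the bonds change the electronic energy at B3LYP-D3(BJ)/def2-SVP in the gas phase is 60.8 kcal/mol above the minimum at the reactant end of the path, with C4-H7 at 1.32 Å (bond order 0.54), C1-C4 at 2.04 Å (0.43), C7-H7 at 1.55 Å (0.34). The progress of each bond can also be located on its own scale. According to the calculation, C7-H7 is half changed at 44% of the stretch of the path in which the bonds change, C4-H7 is half changed at 45% of that stretch, and C1-C4 is half changed at 47% of that stretch.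

The height of the climb comes out as a 60.8 kcal/mol barrier in electronic energy above the minimum at the reactant end of the path at B3LYP-D3(BJ)/def2-SVP in the gas phase. A single-point energy on the same geometries gives a 67.8 kcal/mol barrier in electronic energy above the minimum at the reactant end of the path at ωB97M-V/def2-TZVP//B3LYP-D3(BJ)/def2-SVP in the gas phase.

Beyond the top, attention turns to the two fragments. The questions are how firmly the former H7 is now bound to C4, how much contact is left between C1 and C4 and between C7 and H7, and where the energy stands relative to the starting minimum. Close to the product end of the path, the calculation finds that at 99% of the stretch of the path in which the bonds change the electronic energy at B3LYP-D3(BJ)/def2-SVP in the gas phase is 41.3 kcal/mol above the minimum at the reactant end of the path, with C4-H7 at 1.11 Å (bond order 0.85), C1-C4 at 2.49 Å (0.07), C7-H7 at 2.01 Å (0.04).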